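Groups first, on the drawing: `CNC(=O)[c:3]1[cH:1][cH:10][c:6]([O:9][CH2:11]/[CH:4]=[CH:7]/C)[cH:2][cH:12]1>>CNC(=O)[C:3]1=[CH:1][C@@H:10]([C@H:7](C)[CH:4]=[CH2:11])[C:6](=[O:9])[CH:2]=[CH:12]1`. O9 sits on the ring carbon C6. C10 is a ring neighbour of C6 and carries a hydrogen. O9 also holds C11, a methylene end. C11 is joined to C4, and C4 is double-bonded to C7. C7 carries a methyl group. Across the ring from C6, C3 bears the amide group.

Now the changes. C10-C7 forms. O9-C11 breaks. C6-O9 rises to a double bond. C11-C4 rises to a double bond. C4-C7 drops to a single bond. C1-C3 rises to a double bond. On the right, C10 is a ring carbon with four single bonds.

The step drawn here, read from left to right, is a Claisen-type [3,3]-sigmatropic rearrangement of an allyl vinyl or allyl aryl ether, sulfide or amine.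

The forecaster reasoned that a cyclic shift would run through one transition state. It reasoned that no intermediate would sit between the two ends, so the path should have one stage. The forecaster reasoned that giving up the benzene-type ring would cost energy. The forecaster thought the amide group would slightly disfavour the flow of electrons from the ring into the breaking ether bond. The barrier should then sit somewhat above that of a plain aryl ether. The forecaster expected O9-C11 to change earlier than C10-C7. It reasoned that the oxygen fragment would gain stabilization as O9-C11 loosened. The forecaster judged that a dissociative transition state and an uphill product would displace the saddle toward the product side. It concluded that the transition state would be late.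

I want numbers now. Energies come next. Here the level is B3LYP-D3(BJ)/def2-SVP in the gas phase, energies are told in electronic energy and a barrier is measured from the minimum at the reactant end of the path, save where something else is named. For the bonds, by bond order is meant the Wiberg bond order in the IAO basis, by charge the IAO charge.

I fix my eye on C10-C7 and O9-C11. 49% into the stretch of the path in which the bonds change, the electronic energy at B3LYP-D3(BJ)/def2-SVP in the gas phase stands at 32.9 kcal/mol above the minimum at the reactant end of the path; C10-C7 is 2.33 Å long (bond order 0.26), O9-C11 is 2.17 Å long (0.30).

Where does the transition state lie? The transition state is reached at 57% of the stretch of the path in which the bonds change. The blind forecast that the transition state would be late does not hold: the two forming and breaking bonds have made 57% of their change in bond order at the transition state, on average: by that measure (under 40% early, over 60% late) it is central; where it lies on the way, in per cent of the stretch, is another measure.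

How high is the saddle? The calculation gives a barrier that comes to 39.5 kcal/mol above the minimum at the reactant end of the path, in electronic energy at ωB97M-V/def2-TZVP//B3LYP-D3(BJ)/def2-SVP in the gas phase. The path's own profile has a barrier that comes to 33.3 kcal/mol above the minimum at the reactant end of the path, in electronic energy at B3LYP-D3(BJ)/def2-SVP in the gas phase. The blind forecast of 33.0 kcal/mol for the barrier in electronic energy above the minimum at the reactant end of the path at B3LYP-D3(BJ)/def2-SVP in the gas phase lies 0.3 kcal/mol under the calculated value and counts as a hit.

Do C10-C7 and O9-C11 change together or one after the other? The blind forecast that O9-C11 would change before C10-C7 along the path holds: along the path C10-C7 lags behind O9-C11. Bond by bond, O9-C11 has made half of its change by 35% of the stretch of the path in which the bonds change. In the same count, C10-C7 has made half of its change by 66% of that stretch.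

The blind forecast that the path would run in one stage holds: the path has a single stage.

I return to C10-C7 and O9-C11. 97% into the stretch of the path in which the bonds change, the electronic energy at B3LYP-D3(BJ)/def2-SVP in the gas phase stands at 22.3 kcal/mol above the minimum at the reactant end of the path; C10-C7 is 1.69 Å long (bond order 0.83), O9-C11 is 2.58 Å long (0.03).

The path goes on beyond the point at 97% of that stretch: the energy there is still 5.7 kcal/mol above the minimum at the product end of the path. The calculation finds a reaction energy of 16.6 kcal/mol between the minima at the two ends of the path, in electronic energy at B3LYP-D3(BJ)/def2-SVP in the gas phase.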